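Two bonds have to be made between `CC(=O)/[CH:6]=[N+:5](/C)[O-:9]` and `CCCC[C:7]#[CH:2]`: C6 must bond to one carbon of the triple bond and O9 to the other. As drawn, C6-N5 drops to a single bond, C2-C7 goes from a triple to a double bond, and the formal charges on N5 and O9 are gone in the product. N5 carries a methyl group and C6 an acetyl group. The two ends of the triple bond differ: C7 carries the butyl chain and C2 a hydrogen.

That difference opens a fork. On the substituted carbon at oxygen path, C6-C2 and O9-C7 form, and the product is `CCCC[C:7]1=[CH:2][C@@H:6](C(C)=O)[N:5](C)[O:9]1`. On the substituted carbon at carbon path, C6-C7 and O9-C2 form, and the product is `CCCC[C:7]1=[CH:2][O:9][N:5](C)[C@@H:6]1C(C)=O`. Each product holds a five-membered ring of C6, N5, O9, C2 and C7, with the butyl chain on the ring carbon next to oxygen in the former and next to C6 in the latter.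

The discussion here concerns these two computed paths of one pair of molecules. Bond orders serve as the gauge of change: bond orders are Wiberg bond orders in the IAO basis, at B3LYP-D3(BJ)/def2-SVP. How far have the new bonds come at each transition state? How high is each barrier? What distinguishes the two saddle points?

Both saddle points have the reacting atoms in a ring of five atoms, and in both the non-reacting carbonyl group on C6 is s-trans, its oxygen on the side of its bond to C6 away from the double bond C6-N5. The calculation finds that C6-C2 stands at 34% of its change in bond order at the transition state of the substituted carbon at oxygen path, and that O9-C7 stands at 29% of its change in bond order. On the other path, C6-C7 stands at 32% of its change in bond order at the transition state of the substituted carbon at carbon path, and O9-C2 stands at 34% of its change in bond order.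

The next question is the height of each barrier. Unless something else is named, an energy here is an electronic energy at ωB97M-V/def2-TZVP on geometries from B3LYP-D3(BJ)/def2-SVP in the gas phase and a barrier is counted from the separated molecules. On that footing, from the substituted carbon at oxygen path to the substituted carbon at carbon path the barrier in electronic energy above the separated molecules at ωB97M-V/def2-TZVP//B3LYP-D3(BJ)/def2-SVP in the gas phase goes up by 1.1 kcal/mol, from 11.2 kcal/mol to 12.3 kcal/mol. At ωB97M-V/def2-TZVP, the substituted carbon at oxygen path is favoured over the substituted carbon at carbon path, of the paths computed. The levels tried divide over this verdict: a share of them name the other path.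

What distinguishes the saddle points themselves? Which of O9-C2 and C6-C7 has come further on its path? At the transition state of the substituted carbon at carbon path, O9-C2 and C6-C7 are about equally far along. Where along the reaction do the two saddle points lie? The transition state is early in both paths. Set side by side, the two paths are about the same in the mean share of their change in bond order that the two forming bonds have made and the synchronicity, all at the transition state. For the products, the reaction energy in electronic energy between the separate, relaxed molecules of the two sides at ωB97M-V/def2-TZVP//B3LYP-D3(BJ)/def2-SVP in the gas phase on the substituted carbon at oxygen path, -52.1 kcal/mol, is lower than that on the substituted carbon at carbon path, -49.3 kcal/mol. Last comes the level on which the geometries were optimised: the barrier in electronic energy above the separated molecules at B3LYP-D3(BJ)/def2-SVP in the gas phase on the substituted carbon at oxygen path, 7.8 kcal/mol, and that on the substituted carbon at carbon path, 7.2 kcal/mol, are about the same.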